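`[H]/N=[C:5](/N)[C:3](=C)C/[CH:8]=[N:7]/N`

Reading the drawing: C5 carries an imino group and an amino group and is bonded to C3; C3 carries a terminal methylene by a double bond; a single methylene link joins C3 to C8; C8 bears one hydrogen and is double-bonded to N7; N7 carries an amino group. The step as drawn: `[H]/N=[C:5](/N)[C:3](=C)C/[CH:8]=[N:7]/N>>[H]/N=[C:5](/N)[N:7](N)[C@@H:8]1C[C:3]1=C`. This step is classed by the bonds that change in it: a carbon-carbon bond forms, a carbon-nitrogen bond forms, a carbon-carbon bond breaks and a carbon-nitrogen double bond becomes a single bond; the other members are steps that start from one molecule, taken from a public data set and computed anew, that share this pattern. The sorting looks at the changing bonds and at which of them share an atom, at nothing beyond in the molecule; the members hold up to 10 non-hydrogen atoms.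

The reactant is one open chain with no ring in it, and C5, C3, C8 and N7 all lie along that chain. C3-C8 forms, between the alkene carbon C3 and the imine carbon C8. C5-N7 forms, between the carbon with the imino and amino groups and the nitrogen with the amino group. C5-C3 breaks, and C8-N7 drops to a single bond. At the saddle point C3, C5, N7 and C8 make up a ring of four atoms.

The product holds a new three-membered carbon ring, built from C3, C8 and the methylene carbon between them. C3 bears the terminal methylene in that ring, C8 bears its hydrogen and N7, N7 has three single bonds, to C8, C5 and its amino group, and C5 stands among three nitrogens.

The two barriers are taken from the minimum at the reactant end of the path; one level serves throughout, B3LYP-D3(BJ)/def2-SVP in the gas phase, for geometries and harmonic frequencies too; in this class one molecule passes through the saddle point. To the electronic barrier is added the change in zero-point energy, the energy that a molecule's vibrations keep even at absolute zero. This step's barrier: 97.5 kcal/mol in electronic energy, 94.6 kcal/mol with zero-point energy; the correction is -2.9 kcal/mol. 99 of this class's steps give a median correction of -2.4 kcal/mol; their middle four fifths span -3.3 kcal/mol to -1.5 kcal/mol; the step told here lies inside that range. An estimate for a further step of the class: its electronic barrier with 2.4 kcal/mol taken off, give or take 0.9 kcal/mol; at least four counted steps in five bear that out. Here: 95.1 kcal/mol with the median correction, 94.6 kcal/mol by the calculation: 0.5 kcal/mol apart, inside the margin.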